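How do these two molecules join into a ring, and how far along is the saddle point where they meet?

Let us begin with the drawing itself: `CCC(=O)[N-:7][N+:1](C)=[CH2:2].COC(=O)[CH:6]=[CH2:5]>>CCC(=O)[N:7]1[N:1](C)[CH2:2][C@@H:6](C(=O)OC)[CH2:5]1`. Look at what sits on each reacting atom. N7 carries the formal negative charge and bears a propanoyl group through its carbonyl carbon. N1 carries the formal positive charge and a methyl group, and it is double-bonded to C2, a methylene end. On the alkene, C6 bears the methoxycarbonyl group and C5 is a methylene end, with the double bond C6-C5 between them.

The step drawn here, read from left to right, is a 1,3-dipolar cycloaddition of an azomethine imine to an alkene. Partner A is `[CH2:2]=[N+:1](C)[N-:7]C(=O)CC`, which bears N1, C2 and N7, and partner B is `[CH2:5]=[CH:6]C(=O)OC`, which bears C5 and C6. Two bonds form, C2-C6 and N7-C5. C2-N1 drops to a single bond and C6-C5 drops to a single bond. The product as drawn contains a five-membered ring.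

What would one foresee from these structures alone? The forecaster pictured partner A giving electrons from its nitrogen-rich end into partner B. It reasoned that C5 was the most accepting carbon of partner B. The acyl group on N7 was thought to dampen its donor strength somewhat. The forecaster judged that C6 was a poor partner for the electrophilic C2. It therefore expected N7-C5 to be the bond further along. The forecaster expected C2-C6 to lag because that bond would join an iminium-type carbon to the substituted carbon of partner B. It expected N7-C5 to be the shorter of the two forming bonds at the transition state. The forecaster judged that the acyl-bearing dipole and the alkene would set an electronic barrier. It expected the loss of translational and rotational freedom on bringing two molecules together to add to the free-energy cost.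

Now to the calculation. The optimised saddle point has C2-C6 at 2.38 Å and N7-C5 at 2.10 Å at the transition state, and it shows a single imaginary frequency of 277i cm-1. For the carbon-carbon contact, the blind forecast of 2.35 Å for C2-C6 at the transition state came out 0.03 Å too short, which counts as a hit. The forecast of 2.05 Å for N7-C5 came out 0.05 Å too short, which counts as a hit.

How far has each forming bond travelled by this point? The charges are IAO charges and the bond orders are of Wiberg's kind, in the IAO basis, at B3LYP-D3(BJ)/def2-SVP. Here we find C2-C6 with a bond order of 0.25 at the transition state and N7-C5 with a bond order of 0.38. The bonds drawn double in the reactants show C2-N1 with a bond order of 1.48 and C6-C5 with a bond order of 1.49. C2-C6 has covered 24% of the way to its product bond order, and N7-C5 has covered 35% of the way to its product bond order. On average the two forming bonds stand at 29% of their change in bond order, and the saddle point is early. The calculation also reports a synchronicity of 0.82 at the transition state. The path runs in one stage. The blind forecast that N7-C5 would be further along than C2-C6 at the transition state has the numbers leaning in its favour: they put N7-C5 ahead, though not by enough on every measure for a firm call.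

What does it cost to bend each partner into shape? For the energies that come now, unless something else is named, an energy here is a free energy (low modes after Grimme, 1 atm) at ωB97M-V/def2-TZVP on geometries from B3LYP-D3(BJ)/def2-SVP in the gas phase and a barrier is counted from the separated molecules. On the bending itself, the electronic distortion energy of partner A at B3LYP-D3(BJ)/def2-SVP in the gas phase, 11.8 kcal/mol, is larger than that of partner B, 6.3 kcal/mol. Opposite that cost stands an electronic interaction energy of -18.9 kcal/mol between the two distorted partners at the transition state at B3LYP-D3(BJ)/def2-SVP in the gas phase.

How high is the whole climb? The calculation gives a barrier of 20.6 kcal/mol at ωB97M-V/def2-TZVP//B3LYP-D3(BJ)/def2-SVP in the gas phase, in free energy (low modes after Grimme, 1 atm), above the separated molecules. The blind forecast of 20.0 kcal/mol for the barrier in free energy (low modes after Grimme, 1 atm) above the separated molecules at ωB97M-V/def2-TZVP//B3LYP-D3(BJ)/def2-SVP in the gas phase came out 0.6 kcal/mol too low, which counts as a hit.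

And where does the step end? The step closes with a reaction energy of -30.1 kcal/mol at ωB97M-V/def2-TZVP//B3LYP-D3(BJ)/def2-SVP in the gas phase, in free energy (low modes after Grimme, 1 atm), between the separate, relaxed molecules of the two sides.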